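The bonds to be made and broken go by the atom labels of this drawing: `FC(F)(F)[C:4]1=[C:5](Cl)[C:8](=[O:10])[C:7](=[O:9])[O:3]1>>[O+:9]#[C-:7].FC(F)(F)[C:4](=[O:3])[C:5](Cl)=[C:8]=[O:10]`. The step drawn here, read from left to right, is a loss of carbon monoxide from a furan-2,3-dione to an alpha-oxoketene. Two bonds have to break, O3-C7 and C7-C8, and the drawing has none to make between separate atoms. The reactant `[O:9]=[C:7]1[O:3][C:4](C(F)(F)F)=[C:5](Cl)[C:8]1=[O:10]` is a five-membered ring of O3, C4, C5, C8 and C7. C7 is the lactone carbonyl carbon, double-bonded to O9 and joined to O3 and C8. C8 is a ketone carbon bearing O10. C4 carries the trifluoromethyl group, C5 carries the chlorine, and a double bond joins C4 and C5. Loss of both ring bonds at C7 frees that carbon with O9 as `[C-:7]#[O+:9]`, and C7-O9 becomes the triple bond of carbon monoxide. The other product, `[O:10]=[C:8]=[C:5](Cl)[C:4](=[O:3])C(F)(F)F`, is an open chain. In it O3-C4 rises to a double bond, and C4 is a ketone carbon bearing the trifluoromethyl group. C5-C4 drops to a single bond and C8-C5 rises to a double bond, with C8 now the ketene carbon between C5 and O10. Every barrier is taken from the reactant at its lowest located minimum; the structures are the gas-phase ones throughout, and a solvent model is laid on them in single-point calculations; every barrier here is an electronic energy at B3LYP-D3(BJ)/def2-SVP. From the gas phase to a conductor-like polarizable continuum model of acetonitrile this step's barrier goes from 27.7 kcal/mol to 29.3 kcal/mol: the change of medium shifts the barrier by +1.6 kcal/mol. With 368 steps of this class counted, the shift of the barrier has +3.1 kcal/mol as its median and +1.8 kcal/mol to +3.7 kcal/mol as the span of eight in ten; this step, itself counted, lies below that span. Should a further step of the class come up, the barrier in the gas phase plus 3.1 kcal/mol serves as the estimate of the one in the conductor-like model of acetonitrile; the margin on that is 1.3 kcal/mol, the farthest that the span runs from its median; what the margin covers is the shift's spread among the counted steps, not a model's error. On the present step 27.7 kcal/mol plus 3.1 kcal/mol comes out at 30.8 kcal/mol; computed in the conductor-like model of acetonitrile, the barrier is 29.3 kcal/mol; the gap, 1.5 kcal/mol, lies outside the margin; with nothing added the gap would be 1.6 kcal/mol.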